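The groups at the reacting atoms stand in the drawing of `C[N+:5](=[CH2:7])[N-:3]C(=O)C(F)(F)F.C[C:9](C)=[CH2:1]>>C[N:5]1[CH2:7][C:9](C)(C)[CH2:1][N:3]1C(=O)C(F)(F)F`: a trifluoroacetyl group on N3, a methyl group on its neighbour N5, two methyl groups on C9, and hydrogens alone on the methylene carbons C7 and C1. As drawn, from left to right, this step is a 1,3-dipolar cycloaddition of an azomethine imine to an alkene. In `[CH2:7]=[N+:5](C)[N-:3]C(=O)C(F)(F)F`, N5 bears the formal positive charge and a double bond to C7, while N3 bears the formal negative charge. In `[CH2:1]=[C:9](C)C`, the double bond joins C9 to C1. Two bonds form, C7-C9 and N3-C1; C7-N5 drops to a single bond, and C9-C1 drops to a single bond. The product `C[N:5]1[CH2:7][C:9](C)(C)[CH2:1][N:3]1C(=O)C(F)(F)F` has a new five-membered ring and no formal charges. N3 now bears C1 beside the trifluoroacetyl group and N5, and C9 bears four carbons: C7, C1 and its two methyl groups. Geometries from B3LYP-D3(BJ)/def2-SVP; on them electronic energies in the gas phase, barriers from the separated molecules. This step's barrier reads 8.4 kcal/mol at B3LYP-D3(BJ)/def2-SVP and 15.1 kcal/mol at ωB97M-V/def2-TZVP, a move by +6.7 kcal/mol. In its class, 97 steps computed alike, the same change comes to +5.7 kcal/mol in the median and to between +5.0 kcal/mol and +7.1 kcal/mol in eight of ten: this step lies inside that span. What carries over to a next step computed alike is the barrier at B3LYP-D3(BJ)/def2-SVP plus the class's median, with an allowance of 1.4 kcal/mol, as an estimate of the barrier at ωB97M-V/def2-TZVP: eight of ten or more of the counted steps lay inside. With nothing added this step's barriers at B3LYP-D3(BJ)/def2-SVP and at ωB97M-V/def2-TZVP lie 6.7 kcal/mol apart; with the median added the sum reads 14.1 kcal/mol and misses by 1.0 kcal/mol: within the allowance. This step is not among the 97 steps counted.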